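`C(#N)c1cc(ccc1[O:10][c:8]1[c:3]([cH:4]c(cc1)Cl)-[c:9]1[c:2]([CH3:6])cnc[cH:7]1)S(=O)(=O)Nc1sncn1`

Four rings here, strung in a line: a pyridine ring, a benzene ring, a second benzene ring and a thiadiazole ring. The pyridine ring joins the first benzene ring directly through the single bond C9-C3, with the ring nitrogen straight across from C9. That benzene ring carries a chlorine and reaches the second benzene ring through the ether link at O10. The second benzene ring has a nitrile beside that oxygen and, opposite it, a sulfonamide whose nitrogen holds the thiadiazole ring. Here is the drawing: `C(#N)c1cc(ccc1[O:10][c:8]1[c:3]([cH:4]c(cc1)Cl)-[c:9]1[c:2]([CH3:6])cnc[cH:7]1)S(=O)(=O)Nc1sncn1`.

The motion to follow is a turn about C9-C3, with start and end carrying the same bonds. The step is a turn around the bond linking two aromatic rings, through the flat form. Everything past O10 just rides along in these notes. The neural network potential OrbMol v2 provided the structures and energies. Now look at what each ring presents to the other. Around C9-C3, C2 bears a methyl group, C7 bears a hydrogen, C8 bears an ether oxygen and C4 bears a hydrogen. That pairing fixes the route taken here. Going through the plane brings C2 past C4 and C7 past C8.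

The drawing leaves some questions open. How far out of one plane do the rings sit at each stationary point? Which contacts tighten on each edge? Does the joining bond stretch, or does the angle at C9 open to make room? And how much energy does the passage cost, with what difference between the two ends? The potential was fitted to ωB97M-V in def2-TZVPD.

The shape first. The angle between the two ring planes is about 70° in the first minimum, 1° at the transition state and about 60° in the second minimum. The dihedral angle C2-C9-C3-C8 measures 179° in the transition state. Now the two edges. Where C2 passes C4, H6···H4 closes to 1.92 Å at the transition state. Where C7 passes C8, the nearest approach is H7···O10 at 2.00 Å. Then the hinge itself. C9-C3 is 1.51 Å in the transition structure, against 1.49 Å in the first minimum and 1.49 Å in the second minimum. The angle C7-C9-C3 is 120° at all three points.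

Gas-phase electronic energy is meant, measured from the starting minimum. The passage takes a climb of 13.1 kcal/mol to the saddle point. The barrier belongs to a single starting conformer. The end minus the start is 0.6 kcal/mol, too little to call one the lower. The route counted here is the one drawn above. The passage with C2 facing C8 was not computed.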